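Let us start with what the board shows us. On the left we draw the ketene `CC(C)[C:4](C)=[C:9]=O`. Its C4 carries a methyl group and an isopropyl group and is double-bonded to C9, and C9 carries the terminal oxygen. Beside it we draw the aldehyde `FC(F)(F)[CH:3]=[O:2]`, whose C3 carries a trifluoromethyl group and one hydrogen and is double-bonded to O2. Now we connect them. C4-C3 forms and C9-O2 forms. C4-C9 drops to a single bond, and C3-O2 drops to a single bond as well. The whole change, with its labels, is `CC(C)[C:4](C)=[C:9]=O.FC(F)(F)[CH:3]=[O:2]>>CC(C)[C@:4]1(C)[C:9](=O)[O:2][C@H:3]1C(F)(F)F`. The product is a four-membered lactone.

We have a fork here, and the bonds do not tell its branches apart, since both paths make the same two. The names do: one path ends in the trans lactone `CC(C)[C@:4]1(C)[C:9](=O)[O:2][C@H:3]1C(F)(F)F` and the other in the cis lactone `CC(C)[C@:4]1(C)[C:9](=O)[O:2][C@@H:3]1C(F)(F)F`. In both drawings C4 keeps its methyl and isopropyl groups, and C3 keeps its trifluoromethyl group and its hydrogen.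

What would one expect from these structures alone? The forecaster reasoned that the two paths would differ only in the face of the aldehyde presented to C4. It pictured the trifluoromethyl group on the same side of the ring as the isopropyl group in the cis lactone. In the trans lactone that group would sit on the side of the methyl group. The forecaster thought that neighbouring groups on such a ring would be eclipsed. It reasoned that this contact between the trifluoromethyl and isopropyl groups would already develop in the forming C4-C3 bond at the transition state. The forecaster expected that the transition state of the trans lactone path would lie lower because the large fluorinated group would avoid the large alkyl group. It reasoned that the partly formed ring would be looser than the product and that the isopropyl group could turn its hydrogen toward the incoming group. The forecaster expected that both of these would temper the gap.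

Before we write any energies on the board, the level is ωB97M-V/def2-TZVP//B3LYP-D3(BJ)/def2-SVP in the gas phase and the energies are given in electronic energy, unless something else is named; a barrier is counted from the separated molecules. On the two barriers, the blind forecast that the trans lactone path would have the lower barrier holds: the barrier in electronic energy above the separated molecules at ωB97M-V/def2-TZVP//B3LYP-D3(BJ)/def2-SVP in the gas phase on the trans lactone path, 18.5 kcal/mol, is lower than that on the cis lactone path, 20.2 kcal/mol. The blind forecast of 2.0 kcal/mol for the gap by which the trans lactone path would lie below the other, both barriers taken in electronic energy above the separated molecules at ωB97M-V/def2-TZVP//B3LYP-D3(BJ)/def2-SVP in the gas phase, came out 0.3 kcal/mol too large, which counts as a hit. Placed together on the board, the barrier in electronic energy above the separated molecules at ωB97M-V/def2-TZVP//B3LYP-D3(BJ)/def2-SVP in the gas phase of the cis lactone path lies 1.7 kcal/mol above that of the trans lactone path. With that gap in front of us, the trans lactone path is favoured over the cis lactone path, of the paths computed.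

Let us turn to the transition states themselves, and we fix our terms as we do: the bond orders are of Wiberg's kind, in the IAO basis, at B3LYP-D3(BJ)/def2-SVP. Where along the path do the two saddle points stand? In the calculation, the transition state is early in both paths. Which of the two forming bonds has come further at each saddle point? We take the paths in turn. At the transition state of the trans lactone path, C9-O2 is less advanced than C4-C3. At the transition state of the cis lactone path, C4-C3 is further along than C9-O2. Now we set the two saddle points beside each other, bond by bond: the two paths are about the same in the C4-C3 distance, the C9-O2 distance, the mean share of their change in bond order that the two forming bonds have made and the synchronicity, all at the transition state.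

We still have the two products to write up on the right of the board, and there the reaction energy in electronic energy between the separate, relaxed molecules of the two sides at ωB97M-V/def2-TZVP//B3LYP-D3(BJ)/def2-SVP in the gas phase on the trans lactone path, -42.2 kcal/mol, is lower than that on the cis lactone path, -40.2 kcal/mol. One more pair of barriers goes beside the first, from the method that gave us the geometries: the barrier in electronic energy above the separated molecules at B3LYP-D3(BJ)/def2-SVP in the gas phase on the cis lactone path, 18.1 kcal/mol, is higher than that on the trans lactone path, 16.3 kcal/mol.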